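`[H]/N=C/[CH:6]=[CH:4]\[N:5](C)[CH3:8]`

The groups on the reacting atoms can be read straight off the drawing. N5 is an amine nitrogen that carries two methyl groups, one of which is C8, and its third bond goes to C4. C4 is joined by a double bond to C6, and C6 carries an imine group whose nitrogen bears a hydrogen. The reaction as drawn is `[H]/N=C/[CH:6]=[CH:4]\[N:5](C)[CH3:8]>>[H]/N=C/[CH:6](/[CH:4]=[N:5]/C)[CH3:8]`. C8-C6 forms and C8-N5 breaks, so the methyl group C8 passes from N5 to C6 across C4. On the drawn structures N5-C4 rises to a double bond and C4-C6 drops to a single bond. At the transition state the reacting atoms C8, N5, C4 and C6 form a ring of four atoms.

From these structures alone, a forecaster could reason as follows. The forecaster expected a difficult shift, with the methyl group partly bonded to N5 and C6 at once in an arrangement of poor orbital overlap. It reasoned that this geometric constraint would dominate the barrier. The forecaster argued that the methyl group must loosen from N5 before it can reach C6, and that C8-N5 would therefore change before C8-C6. The forecaster judged the step to be close to thermoneutral and inferred a transition state roughly midway. A single migrating group and no intermediate should mean one stage through one transition state.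

Energies are given in electronic energy at B3LYP-D3(BJ)/def2-SVP in the gas phase, unless something else is named, and a barrier is counted from the minimum at the reactant end of the path. Likewise, by bond order is meant the Wiberg bond order in the IAO basis. Atom C8 is the one to look at on the path: 3% into the stretch of the path in which the bonds change, the electronic energy at B3LYP-D3(BJ)/def2-SVP in the gas phase stands at 46.3 kcal/mol above the minimum at the reactant end of the path; C8-C6 is 2.63 Å long (bond order 0.02), C8-N5 is 1.75 Å long (0.89).

Where does the transition state lie? The transition state lies at 44% of the stretch of the path in which the bonds change. The saddle point carries a barrier of 83.3 kcal/mol in electronic energy above the minimum at the reactant end of the path at ωB97M-V/def2-TZVP//B3LYP-D3(BJ)/def2-SVP in the gas phase. The path itself has a barrier of 83.7 kcal/mol in electronic energy above the minimum at the reactant end of the path at B3LYP-D3(BJ)/def2-SVP in the gas phase. The blind forecast of 60.0 kcal/mol for the barrier in electronic energy above the minimum at the reactant end of the path at B3LYP-D3(BJ)/def2-SVP in the gas phase was 23.7 kcal/mol too low. On the position of the saddle point, the blind forecast that the transition state would be central holds: judged by how far the bond changes have come at the transition state, 53% on average (under 40% early, over 60% late), the transition state is central; the per cent of the stretch says where it lies on the way, which is another measure.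

How do C8-N5 and C8-C6 stand at the transition state? C8-N5 is further along than C8-C6 at the transition state. C8-N5 is half changed at 35% of the stretch of the path in which the bonds change, and C8-C6 is half changed at 49% of that stretch. The sequence: the blind forecast that C8-N5 would change before C8-C6 along the path has the numbers leaning in its favour: they put C8-N5 ahead, though not by enough on every measure for a firm call. The forecast that the path would run in one stage holds: the path has a single stage.

C8-C6 and C8-N5 are the bonds to read again: 50% into the stretch of the path in which the bonds change, the electronic energy at B3LYP-D3(BJ)/def2-SVP in the gas phase stands at 82.8 kcal/mol above the minimum at the reactant end of the path; C8-C6 is 2.41 Å long (bond order 0.51), C8-N5 is 2.20 Å long (0.27). The point at 50% of that stretch is not the path's end: its energy stands 84.5 kcal/mol above the minimum at the product end of the path. The step has a reaction energy of -1.7 kcal/mol in electronic energy between the minima at the two ends of the path at B3LYP-D3(BJ)/def2-SVP in the gas phase. B3LYP-D3(BJ)/def2-SVP puts this step's reaction energy too high: on the same geometries ωB97M-V/def2-TZVP gives -9.2 kcal/mol.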